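The bonds to deal with stand in `Fc1ccccc1[C:9]#[N+:7][O-:3].COC[C:5]#[CH:6]>>COC[c:5]1[o:3][n:7][c:9](-c2ccccc2F)[cH:6]1`: C9-C6 forms and O3-C5 forms, two new bonds between two molecules, and no bond breaks outright. C9-N7 and C6-C5 are both drawn as triple bonds at the start, and each ends up inside the new ring. The molecule that brings C9 is a benzonitrile oxide: a chain of three atoms, C9, N7 and O3, with a formal plus charge on N7 and a formal minus charge on O3. C9 sits directly on a benzene ring, and the ring carbon next to that attachment point carries a fluorine. The other molecule is methyl propargyl ether, a small terminal alkyne. C6 is its end carbon and carries a hydrogen. C5 is the inner alkyne carbon and carries a methoxymethyl group, joined through its methylene carbon. The product holds one new ring of five atoms, an isoxazole. In that ring O3 is bonded to N7 and C5, the formal charges are gone, and C9 bears the fluorophenyl group, C5 the methoxymethyl group and C6 its hydrogen.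

The numbers of 42 reactions of our own computing, each, as drawn, a 1,3-dipolar cycloaddition of a nitrile oxide to an alkyne, stand together on a card (a summary in numbers, counted over reactions of one class) of this reaction's class; without exception they pair a nitrile oxide with a terminal alkyne; of each the card counts the path that bonds the substituted carbon of the alkyne to the oxygen end of the dipole. Measured from the separated molecules, every barrier here is an electronic energy at ωB97M-V/def2-TZVP//B3LYP-D3(BJ)/def2-SVP in the gas phase. With 11.2 kcal/mol as their median, eight of ten of the card's barriers fall between 8.6 kcal/mol and 14.7 kcal/mol. The card's test on itself: each member is left out in turn and given the median of the others; the mean absolute error is 2.3 kcal/mol, and 50% of the estimates lie within two kcal/mol. The card's estimate for this reaction, made without it, comes to 11.1 kcal/mol. This reaction's own calculation finds a barrier of 13.0 kcal/mol. Held against the range that eight in ten of the card's barriers fill, this barrier lies inside it. At 1.9 kcal/mol too low, the estimate's miss is about as large as the card's mean error of 2.3 kcal/mol. At the saddle point, the card has C9-C6 between 2.10 Å and 2.21 Å in eight of ten reactions and estimates 2.16 Å; calculated: 2.20 Å; the card has O3-C5 between 2.39 Å and 3.02 Å in eight of ten reactions and estimates 2.68 Å; calculated: 2.37 Å.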